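`CN(C)[C:9](=[S:7])[O:4][CH2:8]/[CH:1]=[CH:6]/c1ccc(F)cc1`

C9 carries a dimethylamino group, a double bond to S7 and a single bond to O4. O4 is bonded to the methylene carbon C8, C8 to C1, and C1 is joined by a double bond to C6, which bears a fluorophenyl ring. The atoms S7, C9, O4, C8, C1 and C6 lie in one chain, with S7 and C6 at its two ends. The step as drawn is `CN(C)[C:9](=[S:7])[O:4][CH2:8]/[CH:1]=[CH:6]/c1ccc(F)cc1>>CN(C)[C:9]([S:7][C@H:6](c1ccc(F)cc1)[CH:1]=[CH2:8])=[O:4]`. Reading across the arrow, S7-C6 forms and O4-C8 breaks. C9-O4 rises to a double bond, S7-C9 drops to a single bond, C8-C1 rises to a double bond and C1-C6 drops to a single bond. On the right-hand side, C6 holds S7, the fluorophenyl ring, C1 and a hydrogen. The step drawn here, read from left to right, is a [3,3] rearrangement of an O-allylic thiono compound to the S-allylic thiolo compound, drawn as one step.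

The saddle point and the minima on both sides were optimised at B3LYP-D3(BJ)/def2-SVP, and every other level named below is a single point on those geometries. At the saddle point the reacting atoms form a ring of six atoms, in a chair shape. How high does the saddle point stand above the reactant? What does the dispersion term do to that barrier? How far does the barrier differ from level to level, and what is the reaction energy at each?

Unless something else is named, barriers are counted from the reactant at its lowest located minimum and given in electronic energy, in the gas phase, at B3LYP-D3(BJ)/def2-SVP. The dispersion term comes up for inspection here: at B3LYP-D3(BJ)/def2-SVP, in electronic energy, the D3(BJ) dispersion term lowers the barrier, counted from the reactant at its lowest located minimum, by 3.0 kcal/mol. The single points with other methods are next. From B3LYP-D3(BJ)/def2-SVP to M06-2X/6-311+G(d,p)//B3LYP-D3(BJ)/def2-SVP the barrier, counted from the reactant at its lowest located minimum, rises by 6.9 kcal/mol; both barriers are in electronic energy in the gas phase. A further single point changes the basis set: from B3LYP-D3(BJ)/def2-SVP to M06-2X/6-31G(d)//B3LYP-D3(BJ)/def2-SVP the barrier, counted from the reactant at its lowest located minimum, rises by 8.9 kcal/mol; both barriers are in electronic energy in the gas phase. Another brings a different method and basis set again: from B3LYP-D3(BJ)/def2-SVP to ωB97M-V/def2-TZVP//B3LYP-D3(BJ)/def2-SVP the barrier, counted from the reactant at its lowest located minimum, rises by 6.0 kcal/mol; both barriers are in electronic energy in the gas phase.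

How high, then, does the step stand at each level? On the geometries optimised at B3LYP-D3(BJ)/def2-SVP, the saddle point's and those of the minima on both sides, the barrier in electronic energy above the reactant at its lowest located minimum in the gas phase comes to 26.3 kcal/mol at B3LYP-D3(BJ)/def2-SVP, 29.3 kcal/mol at B3LYP/def2-SVP, 33.2 kcal/mol at M06-2X/6-311+G(d,p), 35.2 kcal/mol at M06-2X/6-31G(d) and 32.3 kcal/mol at ωB97M-V/def2-TZVP.

The two ends of the step remain. The calculation assigns the step a -6.9 kcal/mol reaction energy in electronic energy between the reactant and the product, each at its lowest located minimum at B3LYP-D3(BJ)/def2-SVP in the gas phase, and beside it stands a -3.9 kcal/mol reaction energy in electronic energy between the reactant and the product, each at its lowest located minimum at B3LYP/def2-SVP//B3LYP-D3(BJ)/def2-SVP in the gas phase. The single points with the other methods supply a -7.7 kcal/mol reaction energy in electronic energy between the reactant and the product, each at its lowest located minimum at M06-2X/6-311+G(d,p)//B3LYP-D3(BJ)/def2-SVP in the gas phase and a -4.4 kcal/mol reaction energy in electronic energy between the reactant and the product, each at its lowest located minimum at M06-2X/6-31G(d)//B3LYP-D3(BJ)/def2-SVP in the gas phase. Then comes a -9.5 kcal/mol reaction energy in electronic energy between the reactant and the product, each at its lowest located minimum at ωB97M-V/def2-TZVP//B3LYP-D3(BJ)/def2-SVP in the gas phase.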